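Two new bonds have to be made in `N#C[C:2]([CH:8]=[CH2:3])=[CH2:1].COC[CH:4]=[S:5]>>COC[C@H:4]1[CH2:1][C:2](C#N)=[CH:8][CH2:3][S:5]1`: C1-C4 and C3-S5. In the same step C4-S5, C1-C2 and C8-C3 each drop to a single bond, and C2-C8 rises to a double bond. The ring drawn in the product has six atoms: C1, C2, C8, C3, S5 and C4, with the cyano group still on C2.

That is the methoxymethyl member, built from the diene `C=CC(=C)C#N` and the dienophile `COC[CH:4]=[S:5]`. Now I keep the diene as it is and swap that one group for a cyclopropyl ring, which gives the dienophile `[S:5]=[CH:4]C1CC1`. The group sits right on C4, an atom that gains a bond. S5, the end of the other new bond, is the direct neighbour of C4.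

Before I plan anything with these two, I have some questions. How high is the barrier in each member? What happens at C1-C4, right at the carbon carrying the group? What happens at C3-S5, one atom further off?

For the energies, unless something else is named, an energy here is an electronic energy at ωB97M-V/def2-TZVP on geometries from B3LYP-D3(BJ)/def2-SVP in the gas phase and a barrier is counted from the separated molecules. In the calculation, going from the methoxymethyl member to the cyclopropyl member raises the barrier in electronic energy above the separated molecules at ωB97M-V/def2-TZVP//B3LYP-D3(BJ)/def2-SVP in the gas phase by 6.1 kcal/mol, from 5.3 kcal/mol to 11.4 kcal/mol.

Next come the two transition states, and here charges are IAO charges and bond orders are Wiberg bond orders in the IAO basis, at B3LYP-D3(BJ)/def2-SVP. As for where they sit on the path, the transition state is early in both members. The optimised structures show lengths of 2.27 Å for C1-C4 and 2.65 Å for C3-S5 at the transition state of the methoxymethyl member, and lengths of 2.24 Å for C1-C4 and 2.58 Å for C3-S5 at the transition state of the cyclopropyl member.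

Start with C1-C4, the bond made at the carbon that carries the group: the two members are about the same in the C1-C4 distance, the charge on C1, the charge on C3, the charge on C4 and the charge on S5, all at the transition state. Then the other new bond, the one on S5: C3-S5 at the transition state of the methoxymethyl member, 2.65 Å, is longer than that bond at the transition state of the cyclopropyl member, 2.58 Å.

Where does each member end up? Computed through to the products, the reaction energy in electronic energy between the separate, relaxed molecules of the two sides at ωB97M-V/def2-TZVP//B3LYP-D3(BJ)/def2-SVP in the gas phase for the methoxymethyl member, -47.4 kcal/mol, is lower than that for the cyclopropyl member, -42.5 kcal/mol. The method behind the geometries has barriers of its own: the barrier in electronic energy above the separated molecules at B3LYP-D3(BJ)/def2-SVP in the gas phase for the cyclopropyl member, 4.9 kcal/mol, is higher than that for the methoxymethyl member, -1.9 kcal/mol.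

Does the barrier go along with the C3-S5 distance at the transition state? In this pair the lower barrier in electronic energy above the separated molecules at ωB97M-V/def2-TZVP//B3LYP-D3(BJ)/def2-SVP in the gas phase goes with the longer C3-S5 distance at the transition state.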